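`c1ccc(C[C@H:6]2[CH:8]=[CH:2][CH2:7]2)cc1>>c1ccc(C/[CH:6]=[CH:8]/[CH:2]=[CH2:7])cc1`

`O=C(C(F)(F)F)[C@H:6]1[CH:8]=[CH:2][CH2:7]1>>O=C(C(F)(F)F)/[CH:6]=[CH:8]/[CH:2]=[CH2:7]`

One class holds both reactions shown: taken from left to right as drawn, either one is an electrocyclic ring opening of a cyclobutene.

Both reactions share one framework of four carbon atoms, and on the left-hand side that framework is closed into a four-membered ring. Around this ring the labels run C6, C8, C2, C7, with a double bond between C8 and C2 and with C7 as a methylene carbon. On the right-hand side of each reaction stands an open chain of the same four carbons, in the order C6, C8, C2, C7. C6-C7 is lost, so the ring is gone. C6-C8 rises to a double bond, C2-C7 rises to a double bond, and C8-C2 drops to a single bond.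

The one group that is changed stands on C6, an atom whose bonds change, on both sides of each reaction. In the benzyl member it is a benzyl group, joined to C6 through its methylene carbon, and the phenyl ring sits on that methylene carbon. In the trifluoroacetyl member it is a trifluoroacetyl group, joined to C6 through its carbonyl carbon, which also bears the oxygen and the trifluoromethyl group. On the left-hand side C6 is a ring carbon; on the right-hand side it is the other end of the chain from C7.

Either member's reaction energy is a difference between the reactant and the product, each at its lowest located minimum: right-hand side less left-hand side; the reaction energies compared come from the single level B3LYP-D3(BJ)/def2-SVP, for the gas phase; structures are not part of the comparison: reactants and products are those of B3LYP-D3(BJ)/def2-SVP, and so are the harmonic frequencies; which member has the lower, that is the more negative, reaction energy is said only for differences above 1.0 kcal/mol; the zero-point-corrected energy of a molecule is its electronic energy together with what its harmonic vibrations hold at absolute zero.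

The benzyl member's reaction energy in electronic energy amounts to -12.9 kcal/mol, the trifluoroacetyl member's to -16.6 kcal/mol: a difference of 3.7 kcal/mol, and the trifluoroacetyl member lies lower.

For the reaction energy in the zero-point-corrected energy the calculation returns -13.8 kcal/mol for the benzyl member and -17.1 kcal/mol for the trifluoroacetyl member; the two differ by 3.3 kcal/mol, with the trifluoroacetyl member the lower.

On paper, the trifluoroacetyl member's reaction forwards and the benzyl member's backwards add up to an exchange, whose energy is the trifluoroacetyl member's reaction energy less the benzyl member's.

The benzyl member's reaction energy shifts by -0.9 kcal/mol between electronic energy and the zero-point-corrected energy; the trifluoroacetyl member's shifts by -0.5 kcal/mol; that takes the difference from -3.7 kcal/mol to -3.3 kcal/mol: a change of 0.4 kcal/mol.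

In this class, where 177 pairs of 120 reactions are counted, a pair's difference changes by a median of 0.2 kcal/mol, against 0.8 kcal/mol for a reaction energy alone, both as sizes; in eight pairs out of ten the change is 0.3 kcal/mol or less; a lower member can be named in electronic energy in 114 pairs: in the zero-point-corrected energy the same member is lower in 111, the other in none, and the call is too close in 3; that count includes this pair.

For a pair of the class that was not counted, take the difference as it stands in electronic energy and use that value in the zero-point-corrected energy: eight pairs out of ten stay within 0.3 kcal/mol; the ranking is kept in 111 of 114 ranked pairs; for a single reaction energy the median shift is 0.8 kcal/mol, two times the difference's 0.2 kcal/mol or more; whether the harmonic treatment is right in itself, these counts do not say.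

This pair's own difference changes by 0.4 kcal/mol between the two settings, outside the rule's 0.3 kcal/mol; the ranking is the same both times: the trifluoroacetyl member lies lower in electronic energy and in the zero-point-corrected energy.

How often such an estimate holds was counted on some computed cases of the class; for further cases it may hold less often.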